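Which groups sit on the reacting atoms of `COC(=O)[c:1]1nc[cH:9][n:4][n:8]1.C1CC1[C:6]#[CH:7]>>COC(=O)[c:1]1nc[cH:9][cH:7][c:6]1C1CC1.[N:4]#[N:8]`? In the six-membered triazine ring, C1 carries the methyl ester group and stands between N8 and an unlabelled ring nitrogen. C9, across the ring from C1, carries one hydrogen and has N4 and an unlabelled ring carbon as neighbours. N4 and N8 are bonded to each other. On the alkyne, C6 carries the cyclopropyl group and C7 carries one hydrogen.

As drawn, from left to right, this step is a Diels-Alder reaction of a triazine or pyridazine with an alkyne in which dinitrogen leaves in the same kinetic step. From the saddle point the path followed at this level leads down to the aromatic ring and dinitrogen and passes the bicyclic adduct's geometry without stopping at a minimum.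

Which bonds change between these atoms? Two bonds form to the alkyne: C1-C6 joins the ester-bearing carbon to the cyclopropyl-bearing carbon, and C9-C7 joins the two carbons that carry hydrogen. Two bonds of the triazine ring break, C1-N8 and N4-C9, and these take N4 and N8 out of the ring. The pair leaves as dinitrogen, `[N:4]#[N:8]`, with N4-N8 as its triple bond. The triple bond C6-C7 of the alkyne is a ring bond in the product.

What is new in the ring product? It is a pyridine, `COC(=O)[c:1]1nc[cH:9][cH:7][c:6]1C1CC1`: C6 and C7 stand where N8 and N4 stood, and the methyl ester group on C1 and the cyclopropyl group on C6 are now on neighbouring ring carbons.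

Barriers from the separated molecules, in electronic energy, in the gas phase, on geometries optimised at B3LYP-D3(BJ)/def2-SVP.

From M06-2X/def2-TZVP to ωB97M-V/def2-TZVP this step's barrier goes from 21.0 kcal/mol to 20.8 kcal/mol: by -0.2 kcal/mol. Computed alike, 296 steps of its class show a median move of -0.5 kcal/mol; eight of ten moves range from -1.0 kcal/mol to -0.1 kcal/mol: this step lies inside that span. The class's median move, -0.5 kcal/mol, is slight, and the allowance is what counts; for a next step computed alike expect the barrier at ωB97M-V/def2-TZVP within 0.5 kcal/mol of its barrier at M06-2X/def2-TZVP plus the class's median: eight of ten or more of the steps counted came within the allowance. Left as it stands, this step's 21.0 kcal/mol at M06-2X/def2-TZVP lies 0.2 kcal/mol from its barrier at ωB97M-V/def2-TZVP; with the median added the sum reads 20.5 kcal/mol and misses by 0.3 kcal/mol: within the allowance; here the barrier at M06-2X/def2-TZVP taken as it is lies nearer than the sum. This step is one of the 296 steps counted.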